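How high is the barrier in each of two amides? The drawings come first: `COc1cccc(Oc2cc[c:3]([NH:5][C:2](C3CC3)=[O:1])cc2)c1`, molecule A, and `COc1cc2c(n[c:7]1[NH:6][C:9]([c:8]1ccc(C(C)(C)C)cc1)=[O:11])CCCCC2`, molecule B. The origin of the geometries and energies is OrbMol v2, a neural network potential. In both drawings the amide nitrogen carries a hydrogen, a carbonyl carbon and a ring carbon: N5 holds H5, C2 and C3, while N6 holds H6, C9 and C7. In each the step is a rotation around the carbon-nitrogen bond of an N-aryl amide. The neighbours of the axis differ: C2 bears a cyclopropyl group and C3 belongs to a benzene ring, whereas C9 bears a benzene ring through C8 and C7 belongs to a pyridine ring, bonded there to the ring nitrogen. The molecules differ in more than the groups next to the axis. Molecule A carries a methoxyphenoxy group opposite C3 on its benzene ring, and molecule B carries a methoxy group beside C7, a saturated carbon ring fused to the pyridine and a tertiary butyl group opposite C8. OrbMol v2 was trained to match ωB97M-V with def2-TZVPD. The account of the motion starts with the amide bearing the cyclopropyl group. The zero is the starting form, with gas-phase electronic energy. The calculation gives a climb of 16.0 kcal/mol to the saddle point for molecule A. A single starting conformer stands behind each barrier. The side of O1 of molecule A is held by C3 at the outset and by H5 at the finish. C2-N5 of molecule A is 1.37 Å at the outset, 1.45 Å at the top and 1.37 Å at the finish. A turn about C3-N5 of molecule A comes with the motion. The end of molecule A lies 2.0 kcal/mol above the start. The second case presents a 10.1 kcal/mol barrier for molecule B. The side of O11 of molecule B is held by H6 at the outset and by C7 at the finish. C9-N6 of molecule B is 1.38 Å at the outset, 1.45 Å at the top and 1.38 Å at the finish. A turn about C7-N6 of molecule B comes with the motion, and a turn about C9-C8 of molecule B comes with the motion. The step of molecule B ends 2.2 kcal/mol above its start. Each molecule has a single located saddle point here, and others may exist. Set side by side, the two climbs give the final figure. From molecule B to molecule A the barrier goes up by 5.9 kcal/mol.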